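Student: When someone quotes "the barrier" for the addition of `[N-]=[N+]=Nc1ccc(F)cc1` to `C=CC(N)=O`, which number do they mean?

Tutor: Start with the drawing, `Fc1ccc([N:6]=[N+:3]=[N-:2])cc1.NC(=O)[CH:1]=[CH2:9]>>NC(=O)[C@H:1]1[N:2]=[N:3][N:6](c2ccc(F)cc2)[CH2:9]1`. On the azide, N6 carries the fluorophenyl ring, N3 sits in the middle with the positive formal charge, and N2 is the open end with the negative one. On the alkene, C1 carries the amide group and C9 is a plain methylene end. N6-C9 forms and N2-C1 forms, and the reacting atoms make a ring of five atoms at the transition state, with the amide carbonyl group s-cis to the reacting C9-C1 double bond. In the product C9-C1 drops to a single bond, and so does N6-N3.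

Before any number, here is how a forecaster who saw only the structures went about it. The forecaster reasoned that the amide group would help the alkene somewhat, so it expected a barrier toward the bottom of the range it thought usual for azides adding to alkenes. The forecaster argued that the azide would give up its linear conjugation on the way, which should keep the help limited. For the reaction energy, it reasoned that two pi bonds would be traded for two sigma bonds, and the five-membered ring should cost nothing extra, so it expected a strongly negative value.

Now a convention is needed: unless something else is named, an energy here is an electronic energy at ωB97M-V/def2-TZVP on geometries from B3LYP-D3(BJ)/def2-SVP in the gas phase, and a barrier is counted from the separated molecules. With that zero the calculation gives a barrier in electronic energy above the separated molecules at ωB97M-V/def2-TZVP//B3LYP-D3(BJ)/def2-SVP in the gas phase that comes to 15.9 kcal/mol. On the height of the climb, the blind forecast of 19.5 kcal/mol for the barrier in electronic energy above the separated molecules at ωB97M-V/def2-TZVP//B3LYP-D3(BJ)/def2-SVP in the gas phase was 3.6 kcal/mol too high. Across the whole step the same method yields a reaction energy in electronic energy between the separate, relaxed molecules of the two sides at ωB97M-V/def2-TZVP//B3LYP-D3(BJ)/def2-SVP in the gas phase that comes to -32.8 kcal/mol. The blind forecast of -29.0 kcal/mol for the reaction energy in electronic energy between the separate, relaxed molecules of the two sides at ωB97M-V/def2-TZVP//B3LYP-D3(BJ)/def2-SVP in the gas phase was 3.8 kcal/mol too high.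

The starting point of the count is the next thing to vary. The two partners can form a complex, and from there the same saddle point shows a barrier in electronic energy above the complex of the two partners at ωB97M-V/def2-TZVP//B3LYP-D3(BJ)/def2-SVP in the gas phase that comes to 21.9 kcal/mol. At the geometry's own method, counted from the complex of the two partners the barrier in electronic energy at B3LYP-D3(BJ)/def2-SVP in the gas phase is 8.4 kcal/mol higher than counted from the separated molecules. Keep basis-set superposition in mind: with a double-zeta basis, partners that sit close use each other's basis functions, so the complex and the saddle point both come out a few kcal/mol too low relative to the separated molecules.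

Then the method itself can be changed while the geometries stay: on the geometries optimised at B3LYP-D3(BJ)/def2-SVP, the saddle point's and those of the minima on both sides, the barrier in electronic energy above the separated molecules in the gas phase comes to 10.1 kcal/mol at B3LYP-D3(BJ)/def2-SVP, 15.5 kcal/mol at B3LYP/6-31G(d), 15.2 kcal/mol at M06-2X/6-311+G(d,p), 12.7 kcal/mol at PBE0-D3(BJ)/def2-TZVP and 15.9 kcal/mol at ωB97M-V/def2-TZVP. As one example of a shift, set against B3LYP-D3(BJ)/def2-SVP, PBE0-D3(BJ)/def2-TZVP//B3LYP-D3(BJ)/def2-SVP raises the barrier, counted from the separated molecules, by 2.6 kcal/mol, both in electronic energy in the gas phase.

The medium comes at the end. With one continuum, going from the gas phase to a conductor-like polarizable continuum model of acetonitrile at B3LYP-D3(BJ)/def2-SVP, in electronic energy, raises the barrier, counted from the separated molecules, by 1.9 kcal/mol. With the other model of that solvent, going from the gas phase to the SMD (solvation model based on density) continuum model of acetonitrile at B3LYP-D3(BJ)/def2-SVP, in electronic energy, moves the barrier, counted from the separated molecules, by 0.4 kcal/mol, which counts as about the same.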